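Question: what barrier, what bond lengths and what kind of transition state belong to the step `Clc1ccc([C:1]#[N+:4][S-:2])cc1.C[C:8]#[C:6]C(F)F>>C[c:8]1[s:2][n:4][c:1](-c2ccc(Cl)cc2)[c:6]1C(F)F`?

Answer: the forecaster had the structures, the bonds that change, the level, the medium and the question in view, and it had no number of the calculation in view. The step drawn here, read from left to right, is a 1,3-dipolar cycloaddition of a nitrile sulfide to an alkyne. Partner A is `[S-:2][N+:4]#[C:1]c1ccc(Cl)cc1`, which bears C1, S2 and N4, and partner B is `C[C:8]#[C:6]C(F)F`, which bears C6 and C8.

In partner A the chain runs from S2 through N4 to C1, and C1 carries the chlorinated benzene ring. In partner B a triple bond joins C6 and C8; C6 carries the difluoromethyl group and C8 carries the methyl group. The new bonds are C1-C6 and S2-C8. The product `Cc1snc(-c2ccc(Cl)cc2)c1C(F)F` holds a five-membered ring with sulfur and nitrogen next to each other.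

The forecaster reasoned that the difluoromethyl group would draw electron density from the alkyne. It expected the empty orbital of the alkyne to gather on the methyl-bearing carbon C8. The forecaster thought sulfur would be the electron-rich end of the dipole, and it expected S2 to pair with C8. The forecaster expected the electron-poor C1 to pair with the electron-richer C6. The forecaster judged that this matched polarity would keep the barrier low, and it thought the reactive dipole would help further.

The forecaster reasoned that large sulfur would form long bonds. It expected S2-C8 to stand at the greater distance at the transition state, with C1-C6 the shorter of the two and both well beyond their final ring values. The forecaster argued that a strongly exothermic step and a highly reactive dipole would make the transition state resemble the reactants. It expected long forming bonds and little pyramidalization at the alkyne carbons. The forecaster concluded that the transition state would be early.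

The first quantity to settle is the height of the climb. What follows is electronic energy at ωB97M-V/def2-TZVP on geometries from B3LYP-D3(BJ)/def2-SVP in the gas phase wherever nothing else is named, with each barrier counted from the complex of the two partners. Keeping the structures of the saddle point and of the minima on both sides as B3LYP-D3(BJ)/def2-SVP gave them, the barrier in electronic energy above the complex of the two partners in the gas phase is 15.5 kcal/mol at B3LYP-D3(BJ)/def2-SVP, 16.3 kcal/mol at B3LYP-D3(BJ)/def2-TZVP, 18.4 kcal/mol at M06-2X/6-311+G(d,p), 18.6 kcal/mol at ωB97X-D/def2-SVP and 17.3 kcal/mol at ωB97M-V/def2-TZVP. The blind forecast of 11.0 kcal/mol for the barrier in electronic energy above the complex of the two partners at ωB97M-V/def2-TZVP//B3LYP-D3(BJ)/def2-SVP in the gas phase came out 6.3 kcal/mol too low.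

The whole step carries a reaction energy in electronic energy between the minima at the two ends of the path at ωB97M-V/def2-TZVP//B3LYP-D3(BJ)/def2-SVP in the gas phase that comes to -80.9 kcal/mol. The next question is what a surrounding continuum does to the climb. Going from the gas phase to the SMD (solvation model based on density) continuum model of acetonitrile at B3LYP-D3(BJ)/def2-SVP, in electronic energy, raises the barrier, counted from the complex of the two partners, by 2.0 kcal/mol. Going from the gas phase to the SMD (solvation model based on density) continuum model of toluene at B3LYP-D3(BJ)/def2-SVP, in electronic energy, raises the barrier, counted from the complex of the two partners, by 1.2 kcal/mol.

Now the geometry of the saddle point, bond by bond. On the carbon-carbon side the optimised structures have a C1-C6 distance of 1.44 Å at the product end of the path and a C1-C6 distance of 2.35 Å at the transition state. The forecast of 2.25 Å for C1-C6 came out 0.10 Å too short, which counts as a hit. On the sulfur side the same two points of the path show an S2-C8 distance of 1.73 Å at the product end of the path and an S2-C8 distance of 2.69 Å at the transition state. The forecast of 2.45 Å for S2-C8 came out 0.24 Å too short.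

The remaining question is how far the bonds have come at that point. By bond order is meant the Wiberg bond order in the IAO basis, by charge the IAO charge, at B3LYP-D3(BJ)/def2-SVP. The structure carries C1-C6 with a bond order of 0.21 at the transition state and S2-C8 with a bond order of 0.24. Beside them stand C1-N4 with a bond order of 2.18 and C6-C8 with a bond order of 2.52. Charge has moved as well: partner A has given up 0.07 e of charge at the transition state, and partner B has taken up 0.07 e of charge at the transition state. On sulfur the calculation has S2 with a charge of -0.09 e at the reactant end of the path and S2 with a charge of 0.04 e at the transition state. C1-C6 has covered 18% of the way to its product bond order, and S2-C8 has covered 20% of the way to its product bond order. At the transition state, S2-C8 and C1-C6 are about equally far along. The two forming bonds have made 19% of their change in bond order on average at the transition state, with a synchronicity of 0.95 at the transition state. Along the path the bonds change in one stage. The blind forecast that the transition state would be early holds: the saddle point is early.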